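`C[Si](C)(C)O[C:1]1=[CH:6][CH2:4][C:8](=O)[O:5][CH2:9]1`

A trimethylsilyloxy group sits on C1 of `C[Si](C)(C)O[C:1]1=[CH:6][CH2:4][C:8](=O)[O:5][CH2:9]1`, a six-membered lactone whose ring holds five carbons and one oxygen. C1 is doubly bonded to C6, which bears one hydrogen, so the oxygen of the silyloxy group stands directly on one end of the ring's only carbon-carbon double bond. C6 is bonded to C4, a methylene carbon, and C4 is bonded to C8, the carbonyl carbon of the lactone. C8 bears the exocyclic carbonyl oxygen and the ring oxygen O5. O5 is bonded to C9, a second methylene carbon, and C9 closes the ring onto C1. The unit made of C8 and its two oxygens is therefore held in the ring by two single bonds alone: C4-C8 on the carbon side and C9-O5 on the oxygen side.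

The reaction as drawn cuts the ring at exactly these two bonds: `C[Si](C)(C)O[C:1]1=[CH:6][CH2:4][C:8](=O)[O:5][CH2:9]1>>C[Si](C)(C)O[C:1]([CH:6]=[CH2:4])=[CH2:9].O=[C:8]=[O:5]`. C8 leaves with its two oxygens as carbon dioxide, and C9, C1, C6 and C4 remain as an open chain that still bears the silyloxy group on C1. Two bonds break, and no pair of atoms that was unbonded in the lactone ends up bonded. The remaining bonds make up for the two that are lost. C4-C6 rises to a double bond, and so does C1-C9. C6-C1 drops to a single bond. O5-C8 rises to a double bond, which gives the second carbonyl group of the departing molecule. The chain is thus a diene, with the silyloxy group on the inner carbon C1. Counted as drawn, three electron pairs change place: those of the two breaking bonds and that of the ring double bond.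

No structure was relaxed in a solvent: each number there rests on single points at the gas-phase geometries and is set against the gas phase; energies are electronic, at B3LYP-D3(BJ)/def2-SVP, the barrier counted from the minimum at the reactant end of the path; 0.5 kcal/mol or less counts as about the same. For this loss of carbon dioxide from the lactone, the calculation finds a barrier of 41.1 kcal/mol in the gas phase. For acetonitrile, the conductor-like model lowers the barrier by 2.4 kcal/mol; SMD lowers it by 2.1 kcal/mol. For toluene, the conductor-like model lowers the barrier by 1.2 kcal/mol; SMD lowers it by 0.8 kcal/mol. In the conductor-like model the barrier comes out 1.2 kcal/mol lower in acetonitrile than in toluene. The charges are IAO charges. The labelled atoms are the ring atoms C1, C6, C4, C8, O5 and C9 of the lactone as drawn, and at them C4-C8 and C9-O5 break, C4-C6, C1-C9 and O5-C8 rise to double bonds, and C6-C1 drops to a single bond. The labelled atoms bear about as much charge, whatever its sign, at the transition state as at the reactant end of the path. In every 100 steps computed alike whose labelled atoms bear about as much charge, signs aside, at the transition state, acetonitrile in the conductor-like model lowers the barrier in 51, raises it in 16 and leaves it about the same in 33: this step belongs to the 51 with the lower barrier; in SMD acetonitrile lowers this step's barrier.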